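`C[c:7]1[n:11][cH:6][cH:5][n:9][n:4]1.CN(C)C(=O)[CH:10]=[CH2:8]`

C7-C8 and C5-C10 are the two bonds to make in `C[c:7]1[n:11][cH:6][cH:5][n:9][n:4]1.CN(C)C(=O)[CH:10]=[CH2:8]>>CN(C)C(=O)[C@@H:10]1[C@@H:5]2[CH:6]=[N:11][C@@:7](C)([N:4]=[N:9]2)[CH2:8]1`, and no bond has to break outright. The step drawn here, read from left to right, is a Diels-Alder reaction of an azine with an alkene.

What are the two molecules on the left? The azine is a six-membered ring of three nitrogen and three carbon atoms, with N4 bonded to N9 and N11 standing between C7 and C6. C7 carries a methyl group, and C5 and C6 carry one hydrogen each. The alkene has a methylene end at C8, while C10 carries one hydrogen and the dimethylamide group.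

What is the molecule on the right? It is one bicyclic adduct with C5 and C7 as its bridgeheads. Three bridges join them: C6 and N11, N9 and N4, C10 and C8.

Where do the new bonds go, and what becomes of the old ones? C7 bonds to the methylene end, and C5 bonds to the carbon with the dimethylamide group. C8-C10 drops to a single bond. In the old ring, C7-N4, N9-C5, C7-N11 and C6-C5 each drop to a single bond. N4-N9 rises to a double bond, and N11-C6 rises to a double bond.

What do the reacting atoms hold on the product side? C7 holds the methyl group and no hydrogen, C5 and C10 hold one hydrogen each, and C8 holds two.

The energies are electronic, in the gas phase; by reaction energy is meant the difference between the separate, relaxed molecules of the two sides; the two levels differ in how the energy is computed, not in the structures: the geometries are those of B3LYP-D3(BJ)/def2-SVP. This step's reaction energy reads -6.0 kcal/mol at B3LYP/def2-SVP and -16.2 kcal/mol at B3LYP-D3(BJ)/def2-SVP: a shift of -10.2 kcal/mol. In this class, with 586 steps counted, the median shift is -10.4 kcal/mol and eight of ten fall between -12.3 kcal/mol and -8.6 kcal/mol; this step, one of those counted, lies inside that span. For a further step of this class, take 10.4 kcal/mol off the value at B3LYP/def2-SVP, and the result estimates that step's reaction energy at B3LYP-D3(BJ)/def2-SVP, allowing 1.9 kcal/mol (how far that span reaches from its median); the margin tells how well the one level can stand in for the other in this class, not how accurate either is. Worked on this step, -6.0 kcal/mol less 10.4 kcal/mol makes -16.4 kcal/mol; at B3LYP-D3(BJ)/def2-SVP the calculation gives -16.2 kcal/mol, a gap of 0.2 kcal/mol, inside the margin.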